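The bonds to be broken and made are read off `COc1cccc([C:3]2=[C:4](C#N)[C@H:1]3O[C@@H:5]2[CH:7]=[CH:2]3)c1>>COc1cccc([C:3]#[C:4]C#N)c1.o1[cH:1][cH:2][cH:7][cH:5]1`: C1-C4 and C5-C3 break, and no bond forms between atoms that were unbonded. As drawn, from left to right, this step is a retro-Diels-Alder loss of an alkyne from a 7-oxanorbornadiene to a furan. The reactant is a bicycle with two bridgehead carbons, C1 and C5, each bearing one hydrogen. Three bridges link these bridgeheads. The ring oxygen is the one-atom bridge. C2 and C7 form a two-carbon alkene bridge, with one hydrogen on each carbon. C3 and C4 form the second two-carbon alkene bridge, which carries no hydrogen. C4 is bonded to C1 and bears the cyano group. C3 is bonded to C5 and bears a phenyl ring, with a methoxy group in the meta position of that ring. The atoms C1, C4, C3, C5, C7 and C2 make up a six-membered carbon ring, and each alkene bridge closes a five-membered ring with the two bridgeheads and the oxygen. C1-C4 and C5-C3 are the two bonds that tie the substituted bridge to the rest of the bicycle. With both gone, C3 and C4 make up a separate molecule, in which C3-C4 rises to a triple bond between the aryl-bearing and the cyano-bearing carbon. The other five ring atoms make up the furan: C1-C2 and C7-C5 each rise to a double bond, C2-C7 drops to a single bond, and the oxygen stands between C1 and C5 in the new aromatic five-membered ring. Barriers from the reactant at its lowest located minimum, in electronic energy, in the gas phase, on geometries optimised at B3LYP-D3(BJ)/def2-SVP. From M06-2X/def2-TZVP to ωB97M-V/def2-TZVP this step's barrier goes from 36.6 kcal/mol to 40.9 kcal/mol: by +4.3 kcal/mol. Among the 153 steps of its class computed alike the median move is +3.8 kcal/mol; between +3.4 kcal/mol and +4.3 kcal/mol lie eight of ten: this step lies at the upper edge of that span. The barrier at M06-2X/def2-TZVP with the class's median added came within 0.5 kcal/mol of the barrier at ωB97M-V/def2-TZVP in eight of ten or more of these steps: allow for as much on a next step of the class. This step's own sum, 40.4 kcal/mol, misses its barrier at ωB97M-V/def2-TZVP by 0.5 kcal/mol: within the allowance.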